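To the forecaster, the step was a ring opening of a three-membered carbon ring joined to a shift of an amino group from one ring carbon to its neighbour. The structures themselves set the frame. The reactant `C[C:9]1([NH2:1])[CH2:7][CH:4]1N` is a cyclopropane made of C9, C7 and C4. C9 bears a methyl group and the amino nitrogen N1, C7 is a methylene group, and C4 bears the other amino group. In the product `C[C:9](=[CH2:7])[CH:4](N)[NH2:1]` the ring is gone. C4-C7 breaks, C9-N1 breaks, C4-N1 forms, and C9-C7 rises to a double bond. C4 then holds both amino groups, and the reacting atoms N1, C9, C7 and C4 make up a ring of four atoms at the saddle point.

The forecaster reasoned that several bonding changes would have to be held in one arrangement, with N1 bridging C9 and C4 beside a partly opened ring bond. It reasoned that the amino group on C4 could steady positive character arising on that carbon as the ring bond stretches. The forecaster judged such a shift in a neutral closed-shell molecule to be geometrically demanding, and a high barrier was expected in spite of that help. On geometry, the forecaster argued that C4 would need to flatten before N1 could add to it, so the ring bond C4-C7 should be strongly stretched. The contact C4-N1 was expected to remain long, since the forecaster pictured the nitrogen sitting between its two carbons. The forecaster thought both distortions would be present with neither change complete, and it reasoned that the overall change would release some energy. The forecaster concluded that the transition state should be central.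

The geometry comes before any energy. At the saddle point the calculation gives C4-N1 at 2.16 Å and C4-C7 at 2.36 Å and C9-N1 at 1.81 Å at the transition state. A word on definitions is needed at this stage: the bond orders are of Wiberg's kind, in the IAO basis and the charges are IAO charges, at B3LYP-D3(BJ)/def2-SVP on the data set's geometries. In these terms the calculation gives a C4-C7 bond order of 0.14 at the transition state, next to a C9-N1 bond order of 0.52 and a C4-N1 bond order of 0.30. The remaining ring bond of the reacting set shows a C9-C7 bond order of 1.35. On how far each has come: C4-C7 stands at 86% of its change in bond order, and C9-N1 stands at 50% of its change in bond order. For the new bond to nitrogen, C4-N1 stands at 29% of its change in bond order. As an overall figure, on average the three forming and breaking bonds stand at 55% of their change in bond order. The charges found by the calculation are 0.13 e on C4 and -0.55 e on C7.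

The question of height requires a convention: unless something else is named, an energy here is an electronic energy at B3LYP-D3/TZVP in the gas phase, and a barrier is counted from the reactant as the data set optimised it on its own. The energies are the RGD1 data set's own, at B3LYP-D3/TZVP; the set assigned the saddle point to this reaction with a trained classifier and reports no path followed from it at a DFT level; bond orders and charges are ours, at B3LYP-D3(BJ)/def2-SVP on the data set's geometries. For the forward step the calculation gives a 58.6 kcal/mol barrier in electronic energy at B3LYP-D3/TZVP in the gas phase (above the reactant as the data set optimised it on its own). Between the two sides it gives a reaction energy of -10.7 kcal/mol in electronic energy at B3LYP-D3/TZVP in the gas phase (between the molecules of the two sides, each as the data set optimised it on its own). For the back reaction it gives a 69.2 kcal/mol reverse barrier in electronic energy at B3LYP-D3/TZVP in the gas phase (above the product as the data set optimised it on its own).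

The verdicts can be taken item by item. On the height: the blind forecast of 55.0 kcal/mol for the barrier in electronic energy at B3LYP-D3/TZVP in the gas phase (above the reactant as the data set optimised it on its own) came out 3.6 kcal/mol too low. On the new bond to nitrogen: the blind forecast of 2.00 Å for C4-N1 at the transition state came out 0.16 Å too short. On the opening ring bond: the forecast of 2.20 Å for C4-C7 came out 0.16 Å too short. On the position of the saddle point: the blind forecast that the transition state would be central holds: the transition state is central.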